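`CC(=O)OC[C:8]1=[CH:4][O:2][C:1]1(C)C`

What does exchanging the group on C8 do to the barrier of the following step? The acetoxymethyl member reacts as `CC(=O)OC[C:8]1=[CH:4][O:2][C:1]1(C)C>>CC(=O)OC[C:8]([CH:4]=[O:2])=[C:1](C)C`, and the propanoyl member as `CCC(=O)[C:8]1=[CH:4][O:2][C:1]1(C)C>>CCC(=O)[C:8]([CH:4]=[O:2])=[C:1](C)C`. Each reactant holds a four-membered ring of three carbons and one oxygen, with two methyl groups on one ring carbon. The drawings show the same bond changes in both members: O2-C1 breaks, O2-C4 rises to a double bond, C8-C1 rises to a double bond, and C4-C8 drops to a single bond. The ring opens to a chain.

The varied group stands on C8. That atom has no bond drawn as breaking, but it is bonded to C1, an atom that loses its bond to O2. In one member, the carbonyl carbon of a propanoyl group is bonded directly to C8; in the other, a methylene joins C8 to the oxygen of an ester group. Nothing else differs. How high is the barrier in each member, what happens at the breaking bond, and where does each step end?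

Barriers are counted from the reactant at its lowest located minimum; unless something else is named they are given in electronic energy, in the gas phase, at ωB97M-V/def2-TZVP//B3LYP-D3(BJ)/def2-SVP. For the exchange made at C8, the calculation finds that going from the propanoyl member to the acetoxymethyl member raises the barrier in electronic energy above the reactant at its lowest located minimum at ωB97M-V/def2-TZVP//B3LYP-D3(BJ)/def2-SVP in the gas phase by 2.3 kcal/mol, from 23.5 kcal/mol to 25.8 kcal/mol.

The saddle points come next, and O2-C1 is the bond to examine there, as the one bond drawn as breaking. Bond orders are Wiberg bond orders in the IAO basis, at B3LYP-D3(BJ)/def2-SVP. How long is O2-C1 at each saddle point, and how far has its bond order moved? In the optimised structures, the two members are about the same in the O2-C1 distance and the share of its change in bond order that O2-C1 has made, all at the transition state. Along the path, the transition state is late in both members.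

Where do the two steps end? For the open chains, the reaction energy in electronic energy between the reactant and the product, each at its lowest located minimum at ωB97M-V/def2-TZVP//B3LYP-D3(BJ)/def2-SVP in the gas phase for the acetoxymethyl member, -17.1 kcal/mol, is lower than that for the propanoyl member, -12.9 kcal/mol.

The reader may set beside the first pair of barriers those of the geometry method itself, where the barrier in electronic energy above the reactant at its lowest located minimum at B3LYP-D3(BJ)/def2-SVP in the gas phase for the propanoyl member, 19.7 kcal/mol, is lower than that for the acetoxymethyl member, 22.2 kcal/mol.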